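Let us start with what stands on the board. The three-membered ring of `N[CH:3]1C[C:2]1(N)[OH:7]` carries an amino group and a hydroxyl group on C2, an amino group on C3, and a methylene carbon between those two ring atoms. H7 is the hydroxyl hydrogen on O7. The other molecule, `[CH2:4]=[NH:8]`, is a bare imine: C4 is a methylene end, and N8 carries one hydrogen.

Now we compare the two ends of the arrow. C3-C2 breaks, so the three-membered ring opens, and C3-C4 is a new bond. O7-H7 breaks and N8-H7 forms, so H7 passes from oxygen to nitrogen. C2-O7 rises to a double bond, C4-N8 drops to a single bond, and we arrive at the open chain `[NH2:8][CH2:4][CH:3](N)C[C:2](N)=[O:7]`, with an amide group at C2. At the saddle point of this step, the reacting atoms C3, C2, O7, H7, N8 and C4 form a ring of six atoms.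

How high is that saddle point, and how far does the number differ from level to level? The saddle point and the minima on both sides are optimised at B3LYP-D3(BJ)/def2-SVP, and each other level is a single point on those geometries. The level is B3LYP-D3(BJ)/def2-SVP in the gas phase and the energies are given in electronic energy, unless something else is named; a barrier is counted from the separated molecules. The calculation finds a barrier in electronic energy above the separated molecules at B3LYP-D3(BJ)/def2-SVP in the gas phase that comes to 17.3 kcal/mol.

We keep the structures and turn to the next level, where single points on those geometries give a barrier in electronic energy above the separated molecules at M06-2X/def2-TZVP//B3LYP-D3(BJ)/def2-SVP in the gas phase that comes to 26.3 kcal/mol. In electronic energy in the gas phase, the change from B3LYP-D3(BJ)/def2-SVP to M06-2X/def2-TZVP//B3LYP-D3(BJ)/def2-SVP raises the barrier, counted from the separated molecules, by 9.0 kcal/mol. One more single point on the same geometries yields a barrier in electronic energy above the separated molecules at ωB97M-V/def2-TZVP//B3LYP-D3(BJ)/def2-SVP in the gas phase that comes to 27.8 kcal/mol. In electronic energy in the gas phase, the change from B3LYP-D3(BJ)/def2-SVP to ωB97M-V/def2-TZVP//B3LYP-D3(BJ)/def2-SVP raises the barrier, counted from the separated molecules, by 10.5 kcal/mol.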